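Two bonds to settle in `CS[C:5](=[S:9])[O:3][c:1]1ccccc1OC(C)C>>CS[C:5]([S:9][c:1]1ccccc1OC(C)C)=[O:3]`: C1-S9 has to form and C1-O3 has to break. I read the left side. O3 links C1 of the benzene ring to C5, and S9 is double-bonded to C5. Now the right side. S9 links C1 to C5, and O3 is double-bonded to C5. So O3-C5 rises to a double bond and C5-S9 drops to a single bond. The methylsulfanyl group stays on C5, and the isopropoxy group stays on the ring carbon next to C1.

The step drawn here, read from left to right, is a 1,3 shift of an aryl group from oxygen to sulfur in O-aryl thiono compounds.

I fix the structures now. The saddle point and the minima on both sides were optimised at B3LYP-D3(BJ)/def2-SVP in gas phase. Every other level is a single point on those geometries. I have three questions. What does going to each other level do to the barrier? What is the barrier at each level? And what is the reaction energy at each?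

What follows is electronic energy at B3LYP-D3(BJ)/def2-SVP in the gas phase, with each barrier counted from the reactant at its lowest located minimum, wherever nothing else is named.

I go through the levels by name: one functional with three basis sets in turn, then the remaining functional. Shifts come first, one at a time. For the first basis set, going from B3LYP-D3(BJ)/def2-SVP to M06-2X/6-31G(d)//B3LYP-D3(BJ)/def2-SVP, in electronic energy in the gas phase, raises the barrier, counted from the reactant at its lowest located minimum, by 4.9 kcal/mol. For the second, going from B3LYP-D3(BJ)/def2-SVP to M06-2X/6-311+G(d,p)//B3LYP-D3(BJ)/def2-SVP, in electronic energy in the gas phase, raises the barrier, counted from the reactant at its lowest located minimum, by 3.2 kcal/mol. For the third, going from B3LYP-D3(BJ)/def2-SVP to M06-2X/def2-TZVP//B3LYP-D3(BJ)/def2-SVP, in electronic energy in the gas phase, raises the barrier, counted from the reactant at its lowest located minimum, by 3.5 kcal/mol. The remaining functional is my last stop, and there going from B3LYP-D3(BJ)/def2-SVP to ωB97M-V/def2-TZVP//B3LYP-D3(BJ)/def2-SVP, in electronic energy in the gas phase, moves the barrier, counted from the reactant at its lowest located minimum, by 0.7 kcal/mol: the two values count as about the same.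

Now I write down the barriers themselves, in the same order. The geometry's own level comes with a barrier of 42.8 kcal/mol at B3LYP-D3(BJ)/def2-SVP in the gas phase, in electronic energy, above the reactant at its lowest located minimum. The first basis set brings a barrier of 47.7 kcal/mol at M06-2X/6-31G(d)//B3LYP-D3(BJ)/def2-SVP in the gas phase, in electronic energy, above the reactant at its lowest located minimum. With the second I have a barrier of 46.0 kcal/mol at M06-2X/6-311+G(d,p)//B3LYP-D3(BJ)/def2-SVP in the gas phase, in electronic energy, above the reactant at its lowest located minimum. The third brings a barrier of 46.3 kcal/mol at M06-2X/def2-TZVP//B3LYP-D3(BJ)/def2-SVP in the gas phase, in electronic energy, above the reactant at its lowest located minimum. The remaining functional closes the round with a barrier of 43.5 kcal/mol at ωB97M-V/def2-TZVP//B3LYP-D3(BJ)/def2-SVP in the gas phase, in electronic energy, above the reactant at its lowest located minimum.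

That leaves the two ends of the step, the structure with sulfur double-bonded to C5 and the structure with oxygen double-bonded to C5. What separates them in energy? I start again at the geometry's own level, which assigns a -14.0 kcal/mol reaction energy at B3LYP-D3(BJ)/def2-SVP in the gas phase, in electronic energy, between the reactant and the product, each at its lowest located minimum. The first basis set brings a -12.2 kcal/mol reaction energy at M06-2X/6-31G(d)//B3LYP-D3(BJ)/def2-SVP in the gas phase, in electronic energy, between the reactant and the product, each at its lowest located minimum. With the second I have a -13.7 kcal/mol reaction energy at M06-2X/6-311+G(d,p)//B3LYP-D3(BJ)/def2-SVP in the gas phase, in electronic energy, between the reactant and the product, each at its lowest located minimum. The third brings a -14.0 kcal/mol reaction energy at M06-2X/def2-TZVP//B3LYP-D3(BJ)/def2-SVP in the gas phase, in electronic energy, between the reactant and the product, each at its lowest located minimum. The remaining functional closes the round with a -15.5 kcal/mol reaction energy at ωB97M-V/def2-TZVP//B3LYP-D3(BJ)/def2-SVP in the gas phase, in electronic energy, between the reactant and the product, each at its lowest located minimum.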